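`FC(F)(F)[C:1]([CH:9]=[CH2:6])=[CH2:3].N#Cc1cccc([CH:5]=[O:8])c1`

I start with the ring of six atoms in which the bonds change: C3, C1, C9, C6, O8 and C5. I draw it out for one member, the trifluoromethyl one: `FC(F)(F)[C:1]([CH:9]=[CH2:6])=[CH2:3].N#Cc1cccc([CH:5]=[O:8])c1>>N#Cc1cccc([C@H:5]2[CH2:3][C:1](C(F)(F)F)=[CH:9][CH2:6][O:8]2)c1`. Two bonds form, C3-C5 and C6-O8. C5-O8 drops to a single bond. C3-C1 drops to a single bond, and so does C9-C6. C1-C9 rises to a double bond. The aldehyde `N#Cc1cccc([CH:5]=[O:8])c1` is the same partner in all four members. C5 is its carbonyl carbon and O8 its carbonyl oxygen.

What varies? Only the group on C1. The four dienes are `[CH2:6]=[CH:9][C:1](=[CH2:3])C(F)(F)F` with the trifluoromethyl group, `[CH2:6]=[CH:9][C:1](=[CH2:3])F` with the fluoro group, `[CH2:6]=[CH:9][C:1](=[CH2:3])OC` with the methoxy group and `[CH2:6]=[CH:9][C:1](=[CH2:3])C(C)=O` with the acetyl group. C1 stands inside the ring of reacting atoms, but it takes up no new bond itself. It is joined directly to C3, the atom that bonds to C5. It is also joined to C9, and C9 stands between C1 and C6, the atom that bonds to O8. I sort the members by the atom that binds to C1. In the trifluoromethyl and acetyl members that atom is carbon. In the fluoro member it is fluorine, and in the methoxy member it is oxygen.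

Two questions are open. How high is the barrier for each member? Which other quantity changes along with it?

I need energies now. The level is ωB97M-V/def2-TZVP//B3LYP-D3(BJ)/def2-SVP in the gas phase, the energies are given in electronic energy and a barrier is counted from the separated molecules, unless something else is named. The members are compared by their exo transition states, and the endo ones are left out. I go to the climb itself. In rising order of the barrier in electronic energy above the separated molecules at ωB97M-V/def2-TZVP//B3LYP-D3(BJ)/def2-SVP in the gas phase: the acetyl member, 22.7 kcal/mol, and the methoxy member, 23.7 kcal/mol, about the same; the fluoro member, 25.1 kcal/mol, and the trifluoromethyl member, 25.5 kcal/mol, about the same. Across the four I note a range of 2.8 kcal/mol between the lowest and the highest value of the barrier in electronic energy above the separated molecules at ωB97M-V/def2-TZVP//B3LYP-D3(BJ)/def2-SVP in the gas phase in the series.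

Next quantity: the reaction energy. I go through the members in turn. The calculation gives a reaction energy of -28.5 kcal/mol in electronic energy between the separate, relaxed molecules of the two sides at ωB97M-V/def2-TZVP//B3LYP-D3(BJ)/def2-SVP in the gas phase for the trifluoromethyl member. Next comes a reaction energy of -25.1 kcal/mol in electronic energy between the separate, relaxed molecules of the two sides at ωB97M-V/def2-TZVP//B3LYP-D3(BJ)/def2-SVP in the gas phase for the fluoro member. Then there is a reaction energy of -26.1 kcal/mol in electronic energy between the separate, relaxed molecules of the two sides at ωB97M-V/def2-TZVP//B3LYP-D3(BJ)/def2-SVP in the gas phase for the methoxy member. I add a reaction energy of -30.8 kcal/mol in electronic energy between the separate, relaxed molecules of the two sides at ωB97M-V/def2-TZVP//B3LYP-D3(BJ)/def2-SVP in the gas phase for the acetyl member.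

Does the reaction energy go along with the barrier here?

Among the four members, in two of the three pairs that differ in both, the lower barrier in electronic energy above the separated molecules at ωB97M-V/def2-TZVP//B3LYP-D3(BJ)/def2-SVP in the gas phase goes with the lower reaction energy between the separate, relaxed molecules of the two sides, in the other one with the higher: the two do not go one way together; in one further pair the barrier differs though the reaction energy does not.

I turn to the transition states. By bond order is meant the Wiberg bond order in the IAO basis, at B3LYP-D3(BJ)/def2-SVP. Where on the path does each one stand? The transition state is central in all four members.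

Now one distance at a time. How long is C3-C5 at the saddle point? In rising order of the length of C3-C5 at the transition state: the methoxy member, 2.00 Å; the fluoro member, 2.10 Å, and the acetyl member, 2.12 Å, and the trifluoromethyl member, 2.13 Å, about the same. And the other new bond, C6-O8? In rising order of the length of C6-O8 at the transition state: the trifluoromethyl member, 1.95 Å, and the fluoro member, 1.97 Å, and the acetyl member, 1.98 Å, about the same; the methoxy member, 2.04 Å.

Lengths done, I move to bond orders. How far has C3-C5 come? In rising order of the share of its change in bond order that C3-C5 has made at the transition state: the acetyl member, 43%, and the trifluoromethyl member, 43%, and the fluoro member, 46%, about the same; the methoxy member, 53%. How far has C6-O8 come? C6-O8 has covered 42% of the way to its product bond order at the transition state of the trifluoromethyl member, and C6-O8 has covered 40% of the way to its product bond order at the transition state of the fluoro member. For the remaining pair, C6-O8 has covered 35% of the way to its product bond order at the transition state of the methoxy member, and C6-O8 has covered 40% of the way to its product bond order at the transition state of the acetyl member.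

Two members have a fact of their own on the two new bonds. At the transition state of the methoxy member, C6-O8 is less advanced than C3-C5. For the other one, C3-C5 and C6-O8 are about equally far along at the transition state of the trifluoromethyl member.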